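In `C1CC1[C:6]1=[CH:8][C@@H:4]2CC[C@H:2]1[C:5]2=[O:9]>>[O+:9]#[C-:5].C1CC1[C:6]1=[CH:2]CC[CH:4]=[CH:8]1`, two bonds have to break, C4-C5 and C2-C5, and these are the two links that tie the carbonyl carbon C5 to the rest of the skeleton. No link between atoms that were apart has to be made: every other change is one of bond order between atoms that are already neighbours. C4-C8 and C6-C2 are single in the reactant, and each rises to a double bond. C8-C6 drops to a single bond. C5-O9 is a double bond in the ketone and is drawn as a triple bond in `[C-]#[O+]`.

The reactant `C1CC1[C:6]1=[CH:8][C@@H:4]2CC[C@H:2]1[C:5]2=[O:9]` is a bridged bicyclic ketone. C2 and C4 are its bridgeheads, each bearing one hydrogen, and three bridges join them: the carbonyl carbon C5 alone, the alkene carbons C6 and C8, and a pair of unlabelled methylene carbons. A cyclopropyl group is attached to C6. C2, C6, C8, C4 and the two methylene carbons make up a six-membered ring, and the same six atoms form the ring of the product `C1CC1[C:6]1=[CH:2]CC[CH:4]=[CH:8]1`. Both five-membered rings of the reactant contain C5, and neither exists in the product. The reactant has its one carbon-carbon double bond between C6 and C8. The product has two, between C2 and C6 and between C4 and C8, so C2, C6, C8 and C4 form a conjugated diene with the cyclopropyl group on the inner carbon C6. As drawn, C5 bears a formal negative charge and O9 a formal positive one in the carbon monoxide that leaves, while neither atom bears a formal charge in the ketone. All six bond changes belong to this one step, which runs from the ketone to the two products.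

Energies are electronic, at B3LYP-D3(BJ)/def2-SVP; the barrier is counted from the minimum at the reactant end of the path; each number in a solvent rests on single points at the gas-phase geometries and is set against the gas phase; 0.5 kcal/mol or less counts as about the same. The calculation finds a barrier of 34.2 kcal/mol in the gas phase. Acetonitrile raises the barrier by 1.6 kcal/mol in the conductor-like model and raises it by 2.6 kcal/mol in SMD. Toluene raises the barrier by 0.9 kcal/mol in the conductor-like model and raises it by 2.0 kcal/mol in SMD. Acetonitrile leaves the barrier 0.7 kcal/mol above where toluene leaves it, both in the conductor-like model. The charges are IAO charges. The labelled atoms are the bridgehead carbons C2 and C4, the alkene carbons C6 and C8, and the carbonyl carbon C5 with its oxygen O9; at them C4-C5 and C2-C5 break, C4-C8 and C6-C2 rise to double bonds, C8-C6 drops to a single bond, and C5-O9 becomes the triple bond of carbon monoxide. At the transition state the labelled atoms bear 0.44 e less charge, signs aside, than at the reactant end of the path. In every 100 steps computed alike whose labelled atoms bear over 0.10 e less charge, signs aside, at the transition state, acetonitrile in the conductor-like model lowers the barrier in 31, raises it in 33 and leaves it about the same in 36: this step belongs to the 33 with the higher barrier; in SMD acetonitrile raises this step's barrier.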